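The bonds to be made in `O=c1o[cH:4][c:1](C(F)(F)F)[cH:9][cH:2]1.CN(C)C(=O)[C:7]#[CH:8]>>CN(C)C(=O)[C:7]1=[CH:8][C@H:4]2OC(=O)[C@@H:2]1[CH:9]=[C:1]2C(F)(F)F` are C2-C7 and C4-C8, and none has to be broken outright. As drawn, from left to right, this step is a Diels-Alder reaction of a 2-pyrone with an alkyne. The pyrone `O=c1[cH:2][cH:9][c:1](C(F)(F)F)[cH:4]o1` is a six-membered ring of five carbons and one oxygen. In it, C2 stands next to the carbonyl carbon and C4 next to the ring oxygen, and each of these two reacting carbons bears one hydrogen. Between them lie C9, which bears a hydrogen, and C1, which bears the trifluoromethyl group and is bonded to C4. The alkyne `[CH:8]#[C:7]C(=O)N(C)C` offers two reacting carbons: C8 is its terminal carbon and bears one hydrogen, and C7 bears the carbonyl carbon of the dimethylamide group. As drawn, C7 is joined to C2, and C8 is joined to C4. The pyrone is drawn with double bonds at C1-C4 and C2-C9; each drops to a single bond, and C9-C1 rises to a double bond. C7-C8 drops from a triple to a double bond. The product `CN(C)C(=O)[C:7]1=[CH:8][C@H:4]2OC(=O)[C@@H:2]1[CH:9]=[C:1]2C(F)(F)F` is bicyclic, with C2 and C4 as bridgeheads and stereocentres, each bearing a hydrogen. Three bridges of two atoms connect them: C9 and C1; C7 and C8; and the carbonyl carbon and the ring oxygen. The zero of every barrier is the separated molecules; the barriers told here are electronic energies, all at B3LYP-D3(BJ)/def2-SVP; nothing was optimised in a solvent model: the gas-phase geometries are kept, and the energy in such a model is computed on them as they are. From the gas phase to a conductor-like polarizable continuum model of toluene this step's barrier goes from 13.5 kcal/mol to 14.6 kcal/mol: a change of +1.1 kcal/mol. Across the 389 steps counted in this class, this change of medium moves the barrier by +0.7 kcal/mol in the median; +0.3 kcal/mol to +1.2 kcal/mol covers eight of ten steps; this step is one of the counted; it lies within that span. For a further step that belongs to this class, the barrier in the gas phase plus 0.7 kcal/mol serves as the estimate of the one in the conductor-like model of toluene, plus or minus 0.5 kcal/mol, the span's greatest distance from the median; the margin tells how well the one medium's barrier can stand in for the other's, nothing on the continuum model's accuracy; at 0.5 kcal/mol the margin is over half of the median's 0.7 kcal/mol: the rule says which way the barrier shifts rather than how far. With this step's own numbers the rule reads 13.5 kcal/mol plus 0.7 kcal/mol, or 14.2 kcal/mol, and the calculation in the conductor-like model of toluene has 14.6 kcal/mol; the two lie 0.4 kcal/mol apart, inside the margin; the barrier in the gas phase, left as it is, lies 1.1 kcal/mol from the value computed in the conductor-like model of toluene.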